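`COC(=O)[C:5]([CH2:4][CH2:2][CH:6]=[CH2:1])=[CH2:3]`

Look with me at what the drawing gives you. An ester group sits on C5, and C5 stands next to two reacting atoms, C3 and C4. C3 is a methylene end, joined to C5 by a double bond. C4 is a methylene group, joined by single bonds to C5 and C2. C2 is joined to C6, and C6 carries the other double bond, out to the methylene end C1. Here is the step: `COC(=O)[C:5]([CH2:4][CH2:2][CH:6]=[CH2:1])=[CH2:3]>>COC(=O)[C:5](=[CH2:4])[CH2:3][CH2:1][CH:6]=[CH2:2]`.

The step drawn here, read from left to right, is a Cope rearrangement.

Which bonds have to change? C1-C3 forms and C2-C4 breaks. C1-C6 drops to a single bond, C5-C3 drops to a single bond, C6-C2 rises to a double bond and C4-C5 rises to a double bond. Strip the labels and you read the same structure on both sides: `C=CCCC(=C)C(=O)OC`.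

What would you expect from these structures? The forecaster reasoned that the two ends were one and the same molecule, so the transition state should sit midway between them. The forecaster pictured the ester group on C5 stabilising radical-like character there. The forecaster judged that no strongly polarizing group sat at either bond terminus, so C1-C3 and C2-C4 should change together. The path should run in one continuous stage through a single saddle point, and no real intermediate should appear. The forecaster reasoned from the barrier of a simple parent hexadiene, and it expected the ester group to trim that barrier.

Now to the calculation. Unless something else is named, an energy here is an electronic energy at B3LYP-D3(BJ)/def2-SVP in the gas phase, and a barrier is counted from the minimum at the reactant end of the path. Bond orders are Wiberg bond orders in the IAO basis and charges are IAO charges. Follow the path from the reactant end, and look at C1-C3 and C2-C4: at 1% of the stretch of the path in which the bonds change the electronic energy at B3LYP-D3(BJ)/def2-SVP in the gas phase is 8.4 kcal/mol above the minimum at the reactant end of the path, with C1-C3 at 2.60 Å (bond order 0.06), C2-C4 at 1.58 Å (0.94).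

Where does the transition state lie? The transition state comes at 51% of the stretch of the path in which the bonds change. The blind forecast that the transition state would be central holds: judged by how far the bond changes have come at the transition state, 50% on average (under 40% early, over 60% late), the transition state is central; the per cent of the stretch says where it lies on the way, which is another measure. The reacting atoms there form a ring of six atoms, a chair.

Do C1-C3 and C2-C4 change together or one after the other? C1-C3 is half changed at 42% of the stretch of the path in which the bonds change, and C2-C4 is half changed at 59% of that stretch. At the transition state, C1-C3 is further along than C2-C4. As to the sequence, the blind forecast that the two bonds would change together along the path does not hold: along the path C1-C3 changes before C2-C4.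

How high is the saddle point? The calculation gives a barrier of 32.6 kcal/mol in electronic energy above the minimum at the reactant end of the path at ωB97M-V/def2-TZVP//B3LYP-D3(BJ)/def2-SVP in the gas phase. Beside it stands a barrier of 27.6 kcal/mol in electronic energy above the minimum at the reactant end of the path at B3LYP-D3(BJ)/def2-SVP in the gas phase. The blind forecast of 31.0 kcal/mol for the barrier in electronic energy above the minimum at the reactant end of the path at B3LYP-D3(BJ)/def2-SVP in the gas phase lies 3.4 kcal/mol over the calculated value.

Go on along the path and look at C1-C3 and C2-C4 once more: at 96% of the stretch of the path in which the bonds change the electronic energy at B3LYP-D3(BJ)/def2-SVP in the gas phase is 10.2 kcal/mol above the minimum at the reactant end of the path, with C1-C3 at 1.58 Å (bond order 0.94), C2-C4 at 2.54 Å (0.08). The point at 96% of that stretch is not the path's end: its energy stands 9.8 kcal/mol above the minimum at the product end of the path. Next comes a reaction energy of 0.4 kcal/mol in electronic energy between the minima at the two ends of the path at B3LYP-D3(BJ)/def2-SVP in the gas phase.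

How many stages does the path run in? The blind forecast that the path would run in one stage holds: along the path the bonds change in one stage.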